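`O=C1CC[N+:4](=[CH2:2])[N-:6]1.COC[C:8]#[CH:3]>>COC[C:8]1=[CH:3][CH2:2][N:4]2CCC(=O)[N:6]21`

`O=C1CC[N+:4](=[CH2:2])[N-:6]1.Cl[C:8]#[CH:3]>>O=C1CC[N:4]2[CH2:2][CH:3]=[C:8](Cl)[N:6]12`

The pair shown is made of two reactions of a single class: each time, from left to right as drawn, a 1,3-dipolar cycloaddition of an azomethine imine to an alkyne.

The single change between the two reactions is the group on C8: a methoxymethyl group in the methoxymethyl member, a chlorine atom in the chloro member. In each member the left-hand side holds two molecules. One is the azomethine imine, a five-membered ring in which N4 and N6 are neighbours; N4 carries the positive formal charge and a double bond to the methylene carbon C2, and N6 carries the negative formal charge and is bonded to the carbonyl carbon of the ring. The other is a terminal alkyne, with C3 bearing a hydrogen and joined to C8 by a triple bond. The right-hand side holds one uncharged molecule, with two five-membered rings that share N4 and N6. Two bonds are new there: C2-C3 forms and N6-C8 forms, closing the ring of C2, C3, C8, N6 and N4. C2-N4 drops to a single bond, C3-C8 drops to a double bond, and the formal charges on N4 and N6 are gone. On both sides the changed group sits on C8, an atom whose bonds change. The chlorine atom is bonded to C8 itself; in the methoxymethyl group a methylene carbon is bonded to C8, and the oxygen and the methyl carbon lie further off.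

Lower means more negative or less positive, and a lower member is named only where the two differ by more than 1.0 kcal/mol; right-hand side less left-hand side, taken between the separate, relaxed molecules of the two sides: that is either member's reaction energy; the level B3LYP-D3(BJ)/def2-SVP and the gas phase are common to the four reaction energies; the structures of reactants and products were optimised once, at B3LYP-D3(BJ)/def2-SVP, and their harmonic frequencies come from that level too; free energy is meant at 298.15 K, with each molecule as an ideal gas at 1 atm; a product that is one molecule has less free motion than the two reactants had, and only the free energy counts that loss of entropy. In electronic energy, -63.4 kcal/mol is computed as the reaction energy of the methoxymethyl member, -62.9 kcal/mol as that of the chloro member; neither is named as the lower, since 0.5 kcal/mol is too close to call. Taken in free energy, the reaction energy is -44.8 kcal/mol in the methoxymethyl member's case and -46.5 kcal/mol in the chloro member's; the chloro member's reaction energy is the lower of the two, by 1.7 kcal/mol. Run the chloro member's reaction forwards and the methoxymethyl member's backwards, on paper: the energy of that exchange is the chloro member's reaction energy less the methoxymethyl member's. The shifts from electronic energy to free energy are +18.6 kcal/mol (the methoxymethyl member) and +16.4 kcal/mol (the chloro member); with its sign, the difference is +0.5 kcal/mol before and -1.7 kcal/mol after the change, 2.2 kcal/mol apart. For this class the count runs over 263 pairs, which draw on 257 reactions: this change of the kind of energy shifts a reaction energy by 18.0 kcal/mol and the difference within a pair by 0.5 kcal/mol, median sizes; in eight pairs out of ten the difference changes by at most 1.0 kcal/mol; a lower member can be named in electronic energy in 197 pairs: in free energy the same member is lower in 194, the other in none, and the call is too close in 3; the pairs counted for the class include this pair. Looking ahead to the next pair of this class, take the difference as it stands in electronic energy and use that value in free energy: eight pairs out of ten stay within 1.0 kcal/mol; the lower member stays the lower in 194 of 197 pairs that can be ranked; one reaction energy alone shifts by 18.0 kcal/mol in the median, at least double the 0.5 kcal/mol of a difference; the accuracy of the harmonic treatment is not what these counts test. For this pair the rule is off by 2.2 kcal/mol, a miss outside the 1.0 kcal/mol that covers eight pairs in ten; in electronic energy no lower member can be named, while in free energy the chloro member lies lower.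

How often such an estimate holds was counted on some computed cases of the class; for further cases it may hold less often.

On the same geometries the more reliable ωB97M-V/def2-TZVP gives electronic reaction energies of -60.5 kcal/mol for the methoxymethyl member and -61.3 kcal/mol for the chloro member.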